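As drawn, `[N-:8]=[N+:5]=[O:4].CCC[C:6]1=[CH:1]CCCC1>>CCC[C@:6]12CCCC[C@H:1]1[N:8]=[N:5][O:4]2` joins the three-atom unit `[N-:8]=[N+:5]=[O:4]` to the ring double bond C6-C1 of a cyclohexene. Two bonds form, O4-C6 and N8-C1, with the terminal N8 going to C1 and O4 going to C6. C1 carries a hydrogen, and C6 carries the group that varies: a propyl group in `CCCC1=CCCCC1` and an ethoxycarbonyl group in `CCOC(=O)C1=CCCCC1`. The change therefore sits directly on an atom that gains a bond, and everything else in the two reactions is alike.

From these structures the forecaster reasoned that the filled orbital of the alkene would donate into the dipole, and that the barrier would depend on how electron-rich the double bond was and how easily both of its ends could bend. The forecaster expected the propyl group to act as a plain alkyl donor that cost no conjugation on bending. An ester group should pull electron density out of the double bond, and it should give up conjugation as C6 bends toward the oxygen. The forecaster thought the ester group would recover part of that loss at the transition state, and it concluded that the propyl member would have the lower barrier by a moderate gap.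

In what follows, energies are given in electronic energy at ωB97M-V/def2-TZVP//B3LYP-D3(BJ)/def2-SVP in the gas phase and a barrier is counted from the separated molecules, unless something else is named. The blind forecast that the propyl member would have the lower barrier holds: the barrier in electronic energy above the separated molecules at ωB97M-V/def2-TZVP//B3LYP-D3(BJ)/def2-SVP in the gas phase for the propyl member, 28.6 kcal/mol, is lower than that for the ethoxycarbonyl member, 30.5 kcal/mol. On the size of the gap, the blind forecast of 2.0 kcal/mol for the gap by which the propyl member would lie below the other, both barriers taken in electronic energy above the separated molecules at ωB97M-V/def2-TZVP//B3LYP-D3(BJ)/def2-SVP in the gas phase, came out 0.1 kcal/mol too large, which counts as a hit. Between the two reactions, the barrier in electronic energy above the separated molecules at ωB97M-V/def2-TZVP//B3LYP-D3(BJ)/def2-SVP in the gas phase of the propyl member lies 1.9 kcal/mol below that of the ethoxycarbonyl member.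

At each transition state the reacting atoms form a ring of five atoms. The one of the ethoxycarbonyl member is s-cis, with the carbonyl oxygen on the same side of its bond to C6 as the double bond C6-C1. The varied group stands on C6. The bond to ask about next is O4-C6, and its partner N8-C1 belongs beside it. The propyl saddle point shows O4-C6 at 2.12 Å and N8-C1 at 2.01 Å at the transition state of the propyl member, and the ethoxycarbonyl saddle point shows O4-C6 at 2.12 Å and N8-C1 at 1.92 Å at the transition state of the ethoxycarbonyl member. To compare progress along these bonds, note that the bond orders are of Wiberg's kind, in the IAO basis, at B3LYP-D3(BJ)/def2-SVP. The two members are about the same in the O4-C6 distance, the share of its change in bond order that O4-C6 has made and the share of its change in bond order that N8-C1 has made, all at the transition state. What differs lies at the far end of the former double bond, on C1: N8-C1 at the transition state of the propyl member, 2.01 Å, is longer than that bond at the transition state of the ethoxycarbonyl member, 1.92 Å. Within the ethoxycarbonyl member, at the transition state of the ethoxycarbonyl member, N8-C1 is further along than O4-C6. As for the place of the saddle point on the path, the transition state is central in both members.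

Where the step ends is the next question, and here the reaction energy in electronic energy between the separate, relaxed molecules of the two sides at ωB97M-V/def2-TZVP//B3LYP-D3(BJ)/def2-SVP in the gas phase for the propyl member, -13.5 kcal/mol, is lower than that for the ethoxycarbonyl member, -7.9 kcal/mol. A second pair of barriers exists for the same two structures: the barrier in electronic energy above the separated molecules at B3LYP-D3(BJ)/def2-SVP in the gas phase for the ethoxycarbonyl member, 25.3 kcal/mol, is higher than that for the propyl member, 23.2 kcal/mol.

Does the N8-C1 distance at the transition state go along with the barrier here?

In this pair the lower barrier in electronic energy above the separated molecules at ωB97M-V/def2-TZVP//B3LYP-D3(BJ)/def2-SVP in the gas phase goes with the longer N8-C1 distance at the transition state.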